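The (methoxycarbonyl)methyl member: `C[C:4]#[CH:9].COC(=O)C[S:6][OH:2]>>COC(=O)C[S@@:6]([C:4](C)=[CH2:9])=[O:2]`

The cyclopentyl member: `C[C:4]#[CH:9].C1CCC([S:6][OH:2])C1>>C[C:4](=[CH2:9])[S@:6](C1CCCC1)=[O:2]`

As drawn, from left to right, either reaction is a syn addition of a sulfenic acid to an alkyne over five centres, giving the vinyl sulfoxide.

The alkyne is the same in both: propyne, `[CH:9]#[C:4]C`, with a methyl group on C4 and a terminal hydrogen on C9. The reacting end of the partner is the same too: a sulfenic acid unit in which S6 carries O2 and O2 carries H2. The bond changes are also the same in the (methoxycarbonyl)methyl member and the cyclopentyl member. H2 moves from O2 to C9: O2-H2 breaks and C9-H2 forms. S6 bonds to the inner alkyne carbon: C4-S6 forms. C9-C4, a triple bond in the alkyne, is drawn as a double bond in the product. O2 stays on S6 as the sulfoxide oxygen, with O2-S6 going from a single to a double bond as drawn.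

What changes is the group on S6, the atom that takes on the new bond to C4. The group therefore sits directly on a reacting atom. In the (methoxycarbonyl)methyl member it is a methylene carrying a methyl ester, joined to S6 through the methylene carbon. In the cyclopentyl member it is a saturated ring, joined to S6 through a ring carbon. That ring has five carbons. Each product is a vinyl sulfoxide: S6 carries O2, the varied group and C4, and C4 carries the methyl group and a double bond to the methylene end at C9.

Either member's barrier starts from the separated molecules; which barrier is the lower is said only for gaps over 1.0 kcal/mol; both levels are asked on one set of geometries, optimised at B3LYP-D3(BJ)/def2-SVP; electronic energy and the gas phase hold for every barrier here. For the (methoxycarbonyl)methyl member the barrier at B3LYP-D3(BJ)/def2-SVP is 8.8 kcal/mol, for the cyclopentyl member it is 7.5 kcal/mol, a gap of 1.3 kcal/mol with the cyclopentyl member as the lower. The barriers at ωB97M-V/def2-TZVP are 15.6 kcal/mol for the (methoxycarbonyl)methyl member and 13.7 kcal/mol for the cyclopentyl member, a gap of 1.9 kcal/mol with the cyclopentyl member as the lower. The (methoxycarbonyl)methyl member's barrier moves by +6.8 kcal/mol from B3LYP-D3(BJ)/def2-SVP to ωB97M-V/def2-TZVP, the cyclopentyl member's by +6.2 kcal/mol; the gap, the cyclopentyl member's barrier less the (methoxycarbonyl)methyl member's, goes from -1.3 kcal/mol to -1.9 kcal/mol: a move of 0.6 kcal/mol. Over 212 counted pairs, made of 169 reactions of this class, barriers move by 6.2 kcal/mol in the median, gaps by 0.3 kcal/mol, each taken without its sign; in eight of ten pairs the gap moves by 0.6 kcal/mol at most; counted over the 99 pairs whose gap is called at B3LYP-D3(BJ)/def2-SVP: the same order at ωB97M-V/def2-TZVP in 91, the other order in none, too close to call in 8; the count holds this pair too. Where a further pair of the class comes in, take the gap at B3LYP-D3(BJ)/def2-SVP as the estimate of the gap at ωB97M-V/def2-TZVP, usually to within 0.6 kcal/mol; the barriers themselves move at least twice as far: 6.2 kcal/mol in the median against 0.3 kcal/mol; these numbers leave aside how near either level comes to the truth. For this pair the gap's move is 0.6 kcal/mol: within the 0.6 kcal/mol of eight in ten; the pair's order holds: the cyclopentyl member has the lower barrier at B3LYP-D3(BJ)/def2-SVP and at ωB97M-V/def2-TZVP.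

How often such an estimate holds was counted on some computed cases of the class; for further cases it may hold less often.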